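On seeing `N[C@H]1COC1=O`, the forecaster thought of a fragmentation in which a four-membered lactone gives up carbon monoxide. The labelled reaction is `N[C@H:9]1C[O:2][C:5]1=[O:1]>>[O+:1]#[C-:5].N[C@H:9]1C[O:2]1`. The drawn structures say what has to happen. C5 is the carbonyl carbon of the ring and is bonded to C9, to the ring oxygen O2 and to the carbonyl oxygen O1. C9 carries the amino group. In the products, C5 and O1 leave as `[C-:5]#[O+:1]`, and what remains is the three-membered ring `N[C@H:9]1C[O:2]1`. C9-C5 breaks, O2-C5 breaks, and C9-O2 forms, so the reacting atoms C9, O2 and C5 make up a ring of three.

The forecaster reasoned that two sigma bonds to one carbon would have to be given up while only one new sigma bond would be made. It reasoned that the departing carbon would have to rehybridize toward linear carbon monoxide, and that the strength of the new multiple bond would be paid back only toward the end of the path. The forecaster thought the amino group on C9 could donate toward C9 as that carbon turned partly positive, and it thought that this help would be limited. In the forecaster's view the main cost would be the cleavage of both bonds to C5, so it expected a barrier beyond the ordinary thermal range. On geometry, the forecaster expected C9-C5 to be noticeably stretched at the saddle point. It expected C9-O2 to have contracted already from the diagonal of the four-membered ring toward a bonding distance. The forecaster concluded that the transition state would be balanced between reactant and product, that is central.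

The calculation can now be set beside this, geometry to begin with. The starting ring has C9-C5 at 1.55 Å at the reactant end of the path and O2-C5 at 1.37 Å. The saddle point located by the calculation shows C9-O2 at 2.31 Å and C9-C5 at 2.74 Å and O2-C5 at 2.23 Å at the transition state. For reference, the closed three-membered ring has C9-O2 at 1.45 Å at the product end of the path.

How far each bond has changed calls for a definition: by bond order is meant the Wiberg bond order in the IAO basis, by charge the IAO charge, at B3LYP-D3(BJ)/def2-SVP. On that measure the calculation gives a bond order of 0.20 for C9-O2 at the transition state, beside a bond order of 0.06 for C9-C5 and a bond order of 0.24 for O2-C5. Expressed as progress, C9-C5 has covered 94% of the way to its product bond order, and O2-C5 has covered 79% of the way to its product bond order. For the ring-closing bond, C9-O2 has covered 21% of the way to its product bond order. As for the sequence, along the path C9-C5 changes before C9-O2, and along the path C9-O2 lags behind O2-C5. Along the path the bonds change in one stage. The carbonyl bond of the departing fragment has a bond order of 2.37 for C5-O1 at the transition state.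

The charges describe the same point of the path. The calculation assigns 0.14 e on C9, -0.62 e on O2 and 0.09 e on C5. The values to hold against these are -0.07 e on C9 at the reactant end of the path, -0.36 e on O2 and 0.49 e on C5.

The energies need a convention: unless something else is named, an energy here is an electronic energy at ωB97M-V/def2-TZVP on geometries from B3LYP-D3(BJ)/def2-SVP in the gas phase, and a barrier is counted from the minimum at the reactant end of the path. The calculation gives a barrier of 59.5 kcal/mol in electronic energy above the minimum at the reactant end of the path at ωB97M-V/def2-TZVP//B3LYP-D3(BJ)/def2-SVP in the gas phase. For the step as a whole it gives a reaction energy of 22.0 kcal/mol in electronic energy between the minima at the two ends of the path at ωB97M-V/def2-TZVP//B3LYP-D3(BJ)/def2-SVP in the gas phase.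

The guesses can then be taken one at a time. On the height of the saddle point, the blind forecast of 52.0 kcal/mol for the barrier in electronic energy above the minimum at the reactant end of the path at ωB97M-V/def2-TZVP//B3LYP-D3(BJ)/def2-SVP in the gas phase came out 7.5 kcal/mol too low. On the bond that closes the three-membered ring, the blind forecast of 1.85 Å for C9-O2 at the transition state came out 0.46 Å too short. On the carbon-carbon bond that opens, the forecast of 2.10 Å for C9-C5 came out 0.64 Å too short. On where the saddle point lies along the path, the blind forecast that the transition state would be central does not hold: the transition state is late.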